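Notes to self, two reactions to keep next to each other: the first reaction is `C1C[O:13][CH2:6][O:2]C1>>C1C[O+:13]=[C-:6][O:2]C1.[H][H]`, and the second reaction is `C=[C:8]([CH3:9])[CH:7](C)[N:12]=O>>C=[C:8]=[CH:7]C.O=[N:12][CH3:9]`.

Start with the first reaction. What goes in is one saturated ring of six atoms, four carbons and two oxygens, and nothing else. Walking round it, O13 and O2 are the two oxygens, C6 is the carbon between them, and a chain of three methylene carbons runs from O2 back round to O13. C6 is a methylene carbon too, and its two hydrogens are called H6a and H6b here. It is the one ring carbon with two oxygen neighbours, an acetal carbon, and every other labelled atom of the reaction is bonded to it. The three carbons of the chain carry no labels, and the right-hand side of the drawing shows them exactly the way the left-hand side does.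

The changes come next. C6-H6a breaks and C6-H6b breaks. H6a-H6b forms. O13-C6 rises to a double bond. That is one bond formed and two broken, counted off the drawing. Both hydrogens come off one carbon and they come off bonded to each other, leaving as a single hydrogen molecule. The ring stays whole: all six ring atoms are still there on the right, in the same sequence. C6 ends with no hydrogen on it and a formal minus charge, and O13 ends with a formal plus charge, so the ring product is neutral overall with two opposite formal charges on neighbouring atoms. The drawing on the right has two things that the left lacks: a hydrogen molecule and that pair of formal charges. At the transition state H6a, H6b and C6 make a ring of three, and O13-C6 lies outside that ring. One ring molecule goes in; one ring molecule and one hydrogen molecule come out. Each barrier is counted from the minimum at the reactant end of the path; all stand at ωB97M-V/def2-TZVP on geometries from B3LYP-D3(BJ)/def2-SVP in the gas phase. Temperature 298.15 K; zero-point and thermal terms from a frequency calculation at B3LYP-D3(BJ)/def2-SVP. From electronic energy to free energy, the first reaction's barrier in kcal/mol reads 87.9 (electronic energy), 81.2 (zero-point energy added), 81.4 (enthalpy), 81.0 (free energy, harmonic, 1 atm), 81.0 (free energy, low modes after Grimme, 1 M).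

Now the second reaction, and here the drawing has no ring at all. What goes in is an open chain with a nitroso group at one end and a carbon-carbon double bond at the other. C8 is an alkene carbon: it bears the terminal methylene through the double bond, the methyl group C9, and C7. C7 is a saturated carbon with one hydrogen, a methyl group of its own, and N12. N12 is the nitrogen of the nitroso group, double bonded to its oxygen. The named atoms sit in a row along the drawing: C9, C8, C7, N12.

The changes: C9-C8 breaks, C7-N12 breaks, C9-N12 forms, and C7-C8 rises to a double bond. Again one bond formed and two broken. The methyl group C9 moves from C8 onto N12, and N12 comes away from C7. C8 ends with two double bonds, one to the terminal methylene and one to C7, and the four-carbon product is an allene. N12 keeps its oxygen and now bears the methyl group C9, and the other product is nitrosomethane. C7 keeps its hydrogen and its own methyl group. Every hydrogen in the drawing stays on the carbon it started on. At the transition state the reacting atoms form a ring of four atoms: C7, C8, C9 and N12. The second reaction's barrier in kcal/mol: electronic energy 86.3; with zero-point energy 83.0; enthalpy 83.3; free energy (harmonic, 1 atm) 82.8; free energy (low modes after Grimme, 1 M) 82.7.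

Back to the two drawings next to each other. The first reaction's reactant has six heavy atoms and the second reaction's has seven. In the first reaction both bonds that break end at one carbon, C6. In the second reaction the two bonds that break share no atom: one runs from C9 to C8, the other from C7 to N12. The new bond of the first reaction joins two hydrogens; the new bond of the second reaction joins a carbon to a nitrogen. The heavy atoms of the first reaction all stay in one product, the ring. Those of the second reaction split over two products, four carbons in the allene and a carbon, a nitrogen and an oxygen in nitrosomethane. The first reaction ends with formal charges in its ring; the second reaction ends with two molecules that have no formal charge anywhere. Each drawing starts from one molecule on its left. Moving the standard state from 1 atm to 1 M leaves both free-energy barriers as they are: in each reaction one species goes in and one saddle point comes out. What is left of the last step once the standard state is set aside, 0.0 in the first reaction and -0.1 kcal/mol in the second, is the low modes' treatment after Grimme.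

Ring molecule and open chain, drawn next to each other: in the first reaction a hydrogen is among the atoms whose bonds form or break, in the second reaction none is; both start from one molecule and end as more than one; the two are paired because their electronic barriers lie within 5.0 kcal/mol, their heavy atoms within three, they share no molecule and are not of one class. The first reaction's barrier is the higher by 1.6 kcal/mol in electronic energy and the lower by 1.7 kcal/mol in free energy (low modes after Grimme, 1 M): the two have changed places. Zero-point energy gives -3.4, the step to enthalpy -0.1, the step to free energy +0.1 and the last step +0.1 kcal/mol to the first reaction's barrier less the second's: in sum -3.3 kcal/mol, from +1.6 kcal/mol in electronic energy to -1.7 kcal/mol in free energy (low modes after Grimme, 1 M); a plus raises the first reaction's barrier against the second's. No other step moves the gap as far as zero-point energy does; in 81 of every 100 pairs of this kind (a hydrogen at the changing bonds in one reaction alone; both from one molecule to more than one) drawn as this one is, computed alike, in which one step leads at all, the same step leads. Zero-point energy shifts the first reaction's barrier by -6.7 and the second reaction's by -3.3 kcal/mol; 3.4 kcal/mol lies between the two steps, and the lower one is the first reaction's.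

C6-H6a sits on the ring carbon between O13 and O2, the carbon that ends with a formal minus charge. The first reaction has eight modes above 2,500 cm-1 in the reactant and six at the saddle point; the second has nine and nine; in both the first count equals the number of bonds to hydrogen atoms; C6-H6a and C6-H6b, the two bonds to hydrogen that break in the first reaction, stand beside two such modes that are missing at its saddle point; the second reaction has no bond to hydrogen that breaks and keeps every such mode. Taking the bonds to hydrogen apart from everything else, of the two zero-point steps the modes above 2,500 cm-1 give -8.4 in the first reaction and +0.1 kcal/mol in the second, 8.5 kcal/mol apart, the lower in the first reaction; all other modes together give +1.7 in the first and -3.4 kcal/mol in the second. My pair puts both changing hydrogens in the first reaction, at one ring carbon: the zero-point step is the lower where a hydrogen is among the atoms whose bonds form or break, as in 82 of 100 pairs of this kind; here every pair of the kind is counted, whichever step leads, and only the two zero-point steps are compared. The modes above 2,500 cm-1 are the stretches of the bonds to hydrogen; in the first reaction the two bonds to hydrogen that break have no such stretch at the saddle point, and these stretches' zero-point energy comes off the barrier; all other modes together take back 5.1 kcal/mol of the 8.5 kcal/mol that the modes above 2,500 cm-1 put between the two zero-point steps.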